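Start with what is drawn. The alkenes `[CH2:4]=[C:1](C)[N+](=O)[O-]` and `[CH2:4]=[C:1](C)C(F)(F)F` meet the same peroxy acid, `[O:8]=[C:5]([O:7][OH:9])c1c(F)c(F)c(F)c(F)c1F`. In each alkene C1 carries a methyl group and the group that varies, nitro in one member and trifluoromethyl in the other, while C4 is a bare methylene end. The change sits directly on an atom that gains a bond. C1-O9, C4-O9 and H9-O8 form, while O9-H9 and O9-O7 break. Nothing else differs between the two reactions.

What should such a group do to the oxygen transfer? The forecaster reasoned that the alkene would act as the nucleophile toward O9. It reasoned that any group on C1 draining pi density would slow the reaction. The forecaster thought the trifluoromethyl group would pull only through the sigma framework. It argued that the nitro group would pull that way and also drain the pi system by conjugation. The forecaster expected the trifluoromethyl member to have the lower barrier and guessed a size for the gap.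

What follows is electronic energy at ωB97M-V/def2-TZVP on geometries from B3LYP-D3(BJ)/def2-SVP in the gas phase wherever nothing else is named, with each barrier counted from the separated molecules. The direction: the blind forecast that the trifluoromethyl member would have the lower barrier holds: the barrier in electronic energy above the separated molecules at ωB97M-V/def2-TZVP//B3LYP-D3(BJ)/def2-SVP in the gas phase for the trifluoromethyl member, 23.7 kcal/mol, is lower than that for the nitro member, 26.0 kcal/mol. As for the size, the blind forecast of 3.0 kcal/mol for the gap by which the trifluoromethyl member would lie below the other, both barriers taken in electronic energy above the separated molecules at ωB97M-V/def2-TZVP//B3LYP-D3(BJ)/def2-SVP in the gas phase, came out 0.7 kcal/mol too large, which counts as a hit. How wide is the gap itself, stated from one member to the other? The barrier in electronic energy above the separated molecules at ωB97M-V/def2-TZVP//B3LYP-D3(BJ)/def2-SVP in the gas phase of the nitro member lies 2.3 kcal/mol above that of the trifluoromethyl member.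

Where do the two transition states differ? Any talk of how far a bond has come needs a scale: the bond orders are of Wiberg's kind, in the IAO basis, at B3LYP-D3(BJ)/def2-SVP. The transition state is early in both members. The varied group stands on C1. The bond to ask about next is the one that closes on that atom. How long is C1-O9 in each member? C1-O9 at the transition state of the nitro member, 2.12 Å, is longer than that bond at the transition state of the trifluoromethyl member, 2.08 Å. And at the methylene end, how long is C4-O9? C4-O9 at the transition state of the trifluoromethyl member, 2.02 Å, is longer than that bond at the transition state of the nitro member, 1.94 Å.

Each member must also be read on its own: C4-O9 at the transition state of the nitro member, 1.94 Å, is shorter than C1-O9, 2.12 Å. C1-O9 at the transition state of the trifluoromethyl member, 2.08 Å, is longer than C4-O9, 2.02 Å. Where does the transfer of H9 stand against the new bond at C4? C4-O9 is further along than H9-O8 at the transition state of the nitro member, and C4-O9 is further along than H9-O8 at the transition state of the trifluoromethyl member. What remains to be compared around H9 and O7? The two members are about the same in the H9-O8 distance, the O9-H9 distance, the O9-O7 distance, the mean share of their change in bond order that the several forming and breaking bonds have made and the synchronicity, all at the transition state.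

Where does the step end? The reaction energy in electronic energy between the separate, relaxed molecules of the two sides at ωB97M-V/def2-TZVP//B3LYP-D3(BJ)/def2-SVP in the gas phase for the trifluoromethyl member, -51.2 kcal/mol, and that for the nitro member, -51.0 kcal/mol, are about the same. Does the order of the barriers hang on the method used for the energy? The barrier in electronic energy above the separated molecules at B3LYP-D3(BJ)/def2-SVP in the gas phase for the nitro member, 14.9 kcal/mol, is higher than that for the trifluoromethyl member, 12.8 kcal/mol.

Does the barrier go with the C4-O9 distance at the transition state here?

In this pair the lower barrier in electronic energy above the separated molecules at ωB97M-V/def2-TZVP//B3LYP-D3(BJ)/def2-SVP in the gas phase goes with the longer C4-O9 distance at the transition state.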